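A: In `CC[C@@:3]1(C2OCCO2)[CH2:6][C:1](=O)[O:5]1>>CC[C:3](C1OCCO1)=[CH2:6].O=[C:1]=[O:5]` two bonds have to break, C6-C1 and C3-O5, and no atoms that were apart end up joined.

B: Then what happens to the other two bonds of the ring?

A: C6-C3 rises to a double bond, and O5-C1 rises to a double bond as well.

B: Walk me round the ring. Which atoms does it hold?

A: It is a four-membered lactone: C3 is bonded to O5 and to C6, C6 is bonded to C1, and C1 carries the carbonyl oxygen and is bonded back to O5.

B: And the substituents?

A: C3 bears the ethyl group and a five-membered ring with two oxygens, attached through the carbon that stands between those oxygens. C6 is a methylene carbon with two hydrogens.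

B: Where do these atoms end up in the products?

A: C1 and O5 leave with the carbonyl oxygen as carbon dioxide, `O=C=O`. C3 and C6 stay in the alkene `[CH2:6]=[C:3](CC)C1OCCO1`, where C6 is the methylene end and C3 still bears the ethyl group and the five-membered ring.

B: What becomes of the stereocentre at C3?

A: In the lactone as drawn, C3 has four different groups, and in the alkene it has three neighbours and is a stereocentre no longer.

B: So one molecule becomes two, and the ring atoms are shared out in pairs?

A: Yes: C3 goes with C6 in one product, C1 goes with O5 in the other, and the two bonds that break are the ones that run between these pairs.

B: How high is the climb for that?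

A: Each number in a solvent rests on single points at the gas-phase geometries, in electronic energy at B3LYP-D3(BJ)/def2-SVP, and is set against the gas phase; the barrier is counted from the minimum at the reactant end of the path; up to 0.5 kcal/mol counts as about the same. For the loss of carbon dioxide from this lactone, the calculation finds a barrier of 34.9 kcal/mol in the gas phase.

B: For acetonitrile, the conductor-like model lowers the barrier by 2.2 kcal/mol; SMD lowers it by 1.9 kcal/mol. For toluene, the conductor-like model lowers the barrier by 1.1 kcal/mol; SMD lowers it by 0.7 kcal/mol.

A: Of the two solvents in the conductor-like model, acetonitrile gives the lower barrier, by 1.1 kcal/mol.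

B: By charge is meant the IAO charge.

A: C1, C3, O5 and C6 are the labelled atoms, the ring atoms of the lactone as drawn; C6-C1 and C3-O5 break, and C6-C3 and O5-C1 each rise to a double bond. Signs aside, the labelled atoms bear 0.28 e more charge at the transition state than at the reactant end of the path. In every 100 steps computed alike whose labelled atoms bear over 0.10 e more charge, signs aside, at the transition state, acetonitrile in the conductor-like model lowers the barrier in 71, raises it in 9 and leaves it about the same in 20: this step belongs to the 71 with the lower barrier; in SMD acetonitrile lowers this step's barrier.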